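A forecaster had only the drawn reaction, `CC[C:6](C)=[C:7]=O.O=[C:3]=[CH:9]C(F)(F)F>>CC[C@:6]1(C)[C:7](=O)[C@@H:9](C(F)(F)F)[C:3]1=O`, with the list of bonds that change, the level of theory and the medium to go on, and it saw none of the calculation's numbers. The step drawn here, read from left to right, is a [2+2] cycloaddition of two ketenes to a cyclobutane-1,3-dione. Partner A is `CC[C:6](C)=[C:7]=O`, which bears C6 and C7, and partner B is `O=[C:3]=[CH:9]C(F)(F)F`, which bears C3 and C9. The structures show an ethyl and a methyl group on C6, and a trifluoromethyl group and a hydrogen on C9. C7 and C3 are the central carbons of the two partners, and each bears an oxygen. C6 and C9 are the terminal carbons. The new bonds are C6-C3 and C7-C9, so each joins a terminal carbon of one partner to the central carbon of the other. C6-C7 and C9-C3 drop to single bonds, and the product is a ring of four carbons.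

From the structures, the two alkyl groups should make C6 the nucleophilic end of partner A, and the trifluoromethyl group should make C3 a strongly electrophilic site. The forecaster expected C6-C3 to lead, with C7-C9 closing only afterward. The pairing of an electron-rich partner A with an electron-poor partner B should lower the barrier. The entropic cost of bringing two molecules together should add to the free energy of activation. The forecaster judged the barrier from the balance of these two effects. The forecaster pictured C6-C3 as the shorter forming bond at the transition state, and it pictured C7-C9 as still long. The forecaster concluded that the transition state would be early, since ring formation should be strongly downhill and C7-C9 should be barely engaged.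

The frontier orbitals of the two molecules are the place to start. The calculation places the HOMO of partner A at -5.9 eV at B3LYP-D3(BJ)/def2-SVP and the LUMO of partner A at -0.8 eV at B3LYP-D3(BJ)/def2-SVP. Beside them stand the HOMO of partner B at -7.6 eV at B3LYP-D3(BJ)/def2-SVP and the LUMO of partner B at -2.0 eV at B3LYP-D3(BJ)/def2-SVP. Across the pair, the gap from the HOMO of partner A to the LUMO of partner B at B3LYP-D3(BJ)/def2-SVP, 3.9 eV, is smaller than the gap from the HOMO of partner B to the LUMO of partner A at B3LYP-D3(BJ)/def2-SVP, 6.8 eV.

Energies come next. Barriers are counted from the separated molecules; unless something else is named they are given in free energy (low modes after Grimme, 1 atm), in the gas phase, at ωB97M-V/def2-TZVP//B3LYP-D3(BJ)/def2-SVP. Seen from end to end, the step has a -12.1 kcal/mol reaction energy in free energy (low modes after Grimme, 1 atm) between the separate, relaxed molecules of the two sides at ωB97M-V/def2-TZVP//B3LYP-D3(BJ)/def2-SVP in the gas phase. The climb comes out as a 27.1 kcal/mol barrier in free energy (low modes after Grimme, 1 atm) above the separated molecules at ωB97M-V/def2-TZVP//B3LYP-D3(BJ)/def2-SVP in the gas phase. The blind forecast of 27.0 kcal/mol for the barrier in free energy (low modes after Grimme, 1 atm) above the separated molecules at ωB97M-V/def2-TZVP//B3LYP-D3(BJ)/def2-SVP in the gas phase came out 0.1 kcal/mol too low, which counts as a hit.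

The saddle point carries a single imaginary frequency of 252i cm-1. Its geometry has a C6-C3 distance of 1.68 Å at the transition state. The forecast of 2.05 Å for C6-C3 came out 0.37 Å too long. The other forming bond appears with a C7-C9 distance of 2.54 Å. The forecast of 2.75 Å for C7-C9 came out 0.21 Å too long. The path ends with a C6-C3 distance of 1.54 Å at the product end of the path and a C7-C9 distance of 1.56 Å.

How far each bond has come is a matter of electron count as well as distance. The bond orders are of Wiberg's kind, in the IAO basis and the charges are IAO charges, at B3LYP-D3(BJ)/def2-SVP. The optimised saddle point has a bond order of 0.71 for C6-C3 at the transition state and a bond order of 0.16 for C7-C9. The bonds drawn double in the partners show a bond order of 1.16 for C6-C7 and a bond order of 1.38 for C9-C3. C6-C3 has made 76% of its change in bond order, and C7-C9 has made 17% of its change in bond order. In the motion across the saddle, C6-C3 makes up 24% of the stretching of the two forming bonds in the imaginary mode, and C7-C9 makes up 76% of the stretching of the two forming bonds in the imaginary mode. Between the molecules, partner A has given up 0.48 e of charge at the transition state, and partner B has taken up 0.48 e of charge at the transition state. The path has a single stage, and along the path C7-C9 lags behind C6-C3. The two forming bonds have made 47% of their change in bond order on average at the transition state. The blind forecast that the transition state would be early does not hold: the transition state is central.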